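The forecaster pictured the dipole adding across the ring double bond of the other molecule and closing a five-membered ring. Let us put that on the board and read it slowly.

As drawn, from left to right, this step is a 1,3-dipolar cycloaddition of a nitrile oxide to an alkene.

Partner A is `[O-:6][N+:8]#[C:3]C(F)(F)F`, which bears C3, O6 and N8, and partner B is `COC(=O)[C:9]1=[CH:2]C(=O)C=CC1=O`, which bears C2 and C9. Start with partner A. C3 carries the trifluoromethyl group and is triple-bonded to N8 as drawn, N8 bears the formal plus charge, and O6, bonded to N8, bears the formal minus charge. Now partner B, a ring of six atoms with two ring carbonyls. C2 and C9 share a ring double bond, C2 carries a hydrogen, and C9 carries the ester group and stands next to one of the ring carbonyls. The bonds we must make are C3-C2 and O6-C9. C3-N8 is triple in partner A and double in the product, and C2-C9 drops to a single bond. In the product C3, N8, O6, C9 and C2 make up a new ring of five atoms, fused to the old ring at C2-C9.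

Now we follow the forecaster from these drawings. It reasoned that the trifluoromethyl group would make C3 quite electrophilic. The forecaster expected the carbon-carbon bond to run ahead of the carbon-oxygen bond for that reason. It argued that the quaternary character C9 acquires would delay O6-C9 further. The forecaster expected O6-C9 to stand clearly longer than C3-C2 at the transition state. To the forecaster both partners were electron-poor, so frontier matching would be moderate. It reasoned that a reactive dipole and a highly activated ring double bond would make up for that on the climb from the complex of the two partners. The forecaster expected a strongly exothermic reaction and concluded that the transition state should come early.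

We leave that on the board and turn to the calculation, beginning at the saddle point itself. The optimised structure has C3-C2 at 2.10 Å at the transition state. The forecast of 2.20 Å for C3-C2 was 0.10 Å too long, which counts as a hit. For the other forming bond, we read O6-C9 at 2.42 Å. The forecast of 2.50 Å for O6-C9 was 0.08 Å too long, which counts as a hit. For scale, the calculation has C3-C2 at 1.51 Å at the product end of the path and O6-C9 at 1.45 Å.

Lengths alone leave us short of a yardstick for the bonds, and here is ours: the bond orders are of Wiberg's kind, in the IAO basis and the charges are IAO charges, at B3LYP-D3(BJ)/def2-SVP. With that in hand, the saddle point carries a bond order of 0.34 for C3-C2 at the transition state and a bond order of 0.18 for O6-C9. The other three changing bonds come in at a bond order of 2.07 for C3-N8, a bond order of 1.48 for C2-C9 and a bond order of 1.48 for O6-N8. How far along is each new bond? C3-C2 stands at 34% of its change in bond order, and O6-C9 stands at 19% of its change in bond order. The two forming bonds have made 27% of their change in bond order on average, and the two new bonds stand at a synchronicity of 0.71 at the transition state. The blind forecast that the transition state would be early holds: the transition state is early.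

What does the rest of the path look like? The path has a single stage, and along the path C3-C2 changes before O6-C9.

Let us look at the electrons next. Partner A has given up 0.05 e of charge at the transition state, and partner B has taken up 0.05 e of charge at the transition state. Partner A has the HOMO of partner A at -8.3 eV at B3LYP-D3(BJ)/def2-SVP and the LUMO of partner A at -1.1 eV at B3LYP-D3(BJ)/def2-SVP. Partner B has the HOMO of partner B at -7.5 eV at B3LYP-D3(BJ)/def2-SVP and the LUMO of partner B at -3.9 eV at B3LYP-D3(BJ)/def2-SVP. Setting these against each other on the board, the gap from the HOMO of partner A to the LUMO of partner B at B3LYP-D3(BJ)/def2-SVP, 4.5 eV, is smaller than the gap from the HOMO of partner B to the LUMO of partner A at B3LYP-D3(BJ)/def2-SVP, 6.5 eV.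

That leaves the energies, and they need their convention: unless something else is named, an energy here is an electronic energy at ωB97M-V/def2-TZVP on geometries from B3LYP-D3(BJ)/def2-SVP in the gas phase, and a barrier is counted from the complex of the two partners. Across the step the calculation finds a reaction energy of -42.1 kcal/mol in electronic energy between the minima at the two ends of the path at ωB97M-V/def2-TZVP//B3LYP-D3(BJ)/def2-SVP in the gas phase. The climb to the saddle point is a barrier in electronic energy above the complex of the two partners at ωB97M-V/def2-TZVP//B3LYP-D3(BJ)/def2-SVP in the gas phase that comes to 13.6 kcal/mol. The blind forecast of 11.5 kcal/mol for the barrier in electronic energy above the complex of the two partners at ωB97M-V/def2-TZVP//B3LYP-D3(BJ)/def2-SVP in the gas phase was 2.1 kcal/mol too low.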